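`CC(C)[C:1]([O:5][CH2:6][CH:8]=[CH2:2])=[S:4]`

The ring of atoms in which the bonds change has six members, running S4, C1, O5, C6, C8, C2 and back to S4, and it can be traced in the reaction as drawn: `CC(C)[C:1]([O:5][CH2:6][CH:8]=[CH2:2])=[S:4]>>CC(C)[C:1](=[O:5])[S:4][CH2:2][CH:8]=[CH2:6]`. The step drawn here, read from left to right, is a [3,3] rearrangement of an O-allylic thiono compound to the S-allylic thiolo compound, drawn as one step. The reactant, `[CH2:2]=[CH:8][CH2:6][O:5][C:1](=[S:4])C(C)C`, has a double bond from C1 to S4 and a single bond from C1 to O5; O5 carries an allyl chain through C6, and the chain's double bond joins C8 and C2. The product, `[CH2:6]=[CH:8][CH2:2][S:4][C:1](=[O:5])C(C)C`, carries the allyl chain on S4 through C2, and the chain's double bond now joins C8 and C6. The new bond is S4-C2, and O5-C6 is lost. C1-O5 rises to a double bond, while S4-C1 drops to a single bond. C6-C8 rises to a double bond, while C8-C2 drops to a single bond. C1 bears an isopropyl group, and C2 and C6 are each a methylene end. In this class one molecule becomes another; both reaction energies are taken between the reactant and the product, each at its lowest located minimum, the reactant side's energy being taken off the product side's; the level is B3LYP-D3(BJ)/def2-SVP in the gas phase, for geometries and harmonic frequencies too. A correction of -0.9 kcal/mol leads from this step's reaction energy of -12.3 kcal/mol in electronic energy to -13.2 kcal/mol with zero-point energy. Zero-point energy is what vibrations hold even at absolute zero; no molecule is gained or lost here, so the correction reflects stiffer or softer vibrations, not more or fewer of them. Across all classes, over 14,077 computed steps in which one molecule becomes another (none larger than 26 non-hydrogen atoms), the correction has a median of 0.0 kcal/mol, and four in five lie between -0.9 kcal/mol and +1.8 kcal/mol; for any such step of a class not counted here the electronic reaction energy stands as the estimate; margin 1.8 kcal/mol. Within the class, over 344 counted steps, the correction has its median at -0.8 kcal/mol; -1.0 kcal/mol to -0.7 kcal/mol holds four of five; this step's own correction lies inside that range. The finer rule puts the reaction energy with zero-point energy of a further step of the class at its electronic reaction energy less 0.8 kcal/mol, margin 0.2 kcal/mol, that range's farthest reach from its median; both margins are on the correction between the two kinds of energy, neither on the level's own error. On this step the coarser rule adds nothing: -12.3 kcal/mol against -13.2 kcal/mol computed, 0.9 kcal/mol apart, inside the coarser rule's margin of 1.8 kcal/mol. By the class's median, -12.3 kcal/mol less 0.8 kcal/mol, the estimate for this step is -13.1 kcal/mol: a gap of 0.1 kcal/mol to the computed -13.2 kcal/mol, inside the class's margin of 0.2 kcal/mol; the nearer estimate is the class's.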